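A: The first reaction is `C/[C:10](=[CH:12]\N)[C:11](C)(C)[OH:3]>>C[C:10]([CH:12](N)[OH:3])=[C:11](C)C`, and the second reaction is `CC[C@@H]1[C@@H]2[CH2:7][C@@H:2]2[O:9]1>>CC[C@@H]1[C@H]([CH3:7])[C-:2]=[O+:9]1`.

B: Start with the first, at C10, and name what that carbon carries.

A: C10 carries a methyl group, a double bond to C12 and a single bond to C11. C12 holds one hydrogen and an amino group. C11 holds two methyl groups and the hydroxyl oxygen O3, and it has no hydrogen of its own. The whole molecule is an open chain, with no ring anywhere in the drawing.

B: Follow O3 across the arrow.

A: On the right O3 stands on C12, and C11 has lost it. C12-O3 forms, and C11-O3 breaks. O3 bears its hydrogen on both sides, so the hydroxyl group moves as a unit from one end of the three-carbon stretch to the other end. C10 remains joined to C11 and to C12 on both sides of the arrow.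

B: Take the double bond between C10 and C12 next.

A: C10-C12 drops to a single bond, and C11-C10 rises to a double bond. The double bond has moved one position along the chain. C12 now has four single bonds, to C10, the amino group, O3 and its hydrogen, so an amino group and a hydroxyl group share one carbon, a pairing absent from the reactant. C11, with its two methyl groups, is now one end of the double bond, and C10, with its methyl group and C12, is the other end. All four groups on that double bond are attached through carbon.

B: C11-O3 and C12-O3 both end at O3. Give the ring at the transition state.

A: The reacting atoms form a ring of four atoms there: C10, C11, C12 and O3. The three methyl groups and the amino group stay on their carbons and are no part of that ring. Each barrier is counted from the minimum at the reactant end of the path; all stand at ωB97M-V/def2-TZVP on geometries from B3LYP-D3(BJ)/def2-SVP in the gas phase. A frequency calculation at B3LYP-D3(BJ)/def2-SVP gives the zero-point and thermal terms; the temperature is 298.15 K. For the first reaction, in kcal/mol: 56.2 in electronic energy, 53.9 with zero-point energy, 54.0 as an enthalpy, 53.9 as a free energy (harmonic, 1 atm), 53.7 as a free energy (low modes after Grimme, 1 M).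

B: Now the second reaction, and the two rings that meet at C2.

A: The reactant has two rings fused along one bond. The three-membered ring holds C2, C7 and a ring carbon without a label, which I will call the junction carbon. The four-membered ring holds C2, O9, the junction carbon and the carbon that bears the ethyl group. O9 is bonded to C2 and to the ethyl-bearing carbon. C7 is a methylene group, and C2 carries a single hydrogen, H2. The bond shared by the two rings runs from C2 to the junction carbon.

B: Say what the drawing does with H2 and the bond C2-C7.

A: C2-H2 breaks, and C2-C7 breaks. C7-H2 forms. H2 has moved from C2 onto C7, and C7, now with three hydrogens, is a methyl group on the junction carbon. The three-membered ring has opened. The four-membered ring stays, with the same four atoms in it, and the ethyl group stays on its carbon.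

B: C2 has lost two of its neighbours. Say what the drawing puts there.

A: O9-C2 rises to a double bond. C2 is left with two neighbours, O9 and the junction carbon, and it carries a formal negative charge in the drawing, with a formal positive charge on O9. The product is neutral overall, with two opposite formal charges on neighbouring ring atoms. At the saddle point three of the four named atoms form a ring, and a bond that changes lies outside it. The second reaction's barrier in kcal/mol: electronic energy 55.0; with zero-point energy 51.4; enthalpy 51.5; free energy (harmonic, 1 atm) 51.3; free energy (low modes after Grimme, 1 M) 51.3.

B: Set the two oxygen atoms side by side.

A: O3 changes its carbon partner in the first reaction: one bond to carbon is exchanged for another. In the second reaction O9 stands between C2 and the ethyl-bearing carbon on both sides of the arrow. The first reactant has eight heavy atoms, a nitrogen and no ring; the second reactant has seven heavy atoms, no nitrogen and two rings.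

B: Count the hydrogens, starting from the methyl groups on C10 and C11.

A: The reactant of the first reaction has three on the methyl group at C10, six on the two methyl groups at C11, one on C12, two on the amino group and one on O3, and each of them stays on its atom. The reactant of the second reaction has five on the ethyl group, one each on the junction carbon and the ethyl-bearing carbon, two on C7 and H2 on C2. There H2 changes partner. Reading the pair off these two drawings, one or more of the bonds that form or break in the second reaction end at a hydrogen atom, in the first reaction none does; both start from one molecule and end as one; the two are paired because their electronic barriers lie within 5.0 kcal/mol, their heavy atoms within three, they share no molecule and are not of one class.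

B: Each left side of the arrow holds one molecule with one oxygen atom in it.

A: Moving the standard state from 1 atm to 1 M leaves both free-energy barriers as they are: in each reaction one species goes in and one saddle point comes out. Apart from the standard state, the last step moves the first reaction's barrier by -0.2 and the second's by 0.0 kcal/mol: the low modes' treatment after Grimme. In electronic energy the first reaction's barrier is the higher by 1.2 kcal/mol, in free energy (low modes after Grimme, 1 M) by 2.4 kcal/mol: the gap has grown by 1.2 kcal/mol. Zero-point energy gives +1.3, the step to enthalpy 0.0, the step to free energy +0.1 and the last step -0.2 kcal/mol to the first reaction's barrier less the second's: in sum +1.2 kcal/mol, from +1.2 kcal/mol in electronic energy to +2.4 kcal/mol in free energy (low modes after Grimme, 1 M); a plus raises the first reaction's barrier against the second's. No other step moves the gap as far as zero-point energy does; in 74 of every 100 pairs of this kind (a hydrogen at the changing bonds in one reaction alone; both from one molecule to one) drawn as this one is, computed alike, in which one step leads at all, the same step leads. Zero-point energy shifts the second reaction's barrier by -3.6 and the first reaction's by -2.3 kcal/mol; 1.3 kcal/mol lies between the two steps, and the lower one is the second reaction's.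

B: C2-H2 is the bond from the ring carbon C2 to its one hydrogen, at the junction of the three-membered and the four-membered ring.

A: The first reaction has thirteen modes above 2,500 cm-1 in the reactant and thirteen at the saddle point; the second has ten and nine; in both the first count equals the number of bonds to hydrogen atoms; in the second reaction one bond to hydrogen breaks, C2-H2, and one such mode is missing at the saddle point; in the first reaction none breaks and none is missing. Counting the bonds to hydrogen apart from everything else, the modes above 2,500 cm-1 move the first reaction's barrier by -0.1 and the second's by -4.5 kcal/mol: the second reaction's part is the lower by 4.4 kcal/mol; all other modes together move the first's by -2.2 and the second's by +0.9 kcal/mol. For the hydroxyl shift and the ring opening, as in 79 of 100 pairs of this kind, the reaction with a hydrogen among the atoms whose bonds form or break has the lower zero-point step; this share is counted over all pairs of the kind, and asks only which zero-point step is the lower. Stretches of bonds to hydrogen make up the modes above 2,500 cm-1; the second reaction's saddle point has one such stretch fewer than the reactant, that of the bond to hydrogen that breaks, and that stretch's zero-point energy comes off the barrier; the modes above 2,500 cm-1 put 4.4 kcal/mol between the two zero-point steps, and all other modes together take back 3.1 kcal/mol of it.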